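In `[H]/[N:3]=[CH:9]\[C:2](=[O:4])[NH2:1]>>[O:4]=[C:2]=[CH:9][NH:3][NH2:1]`, N1-N3 forms and C2-N1 breaks. In this step a nitrogen-nitrogen bond forms, a carbon-nitrogen bond breaks, a carbon-carbon single bond becomes a double bond and a carbon-nitrogen double bond becomes a single bond; the steps of its class, steps that start from one molecule, taken from a public data set and computed anew, all share this pattern of bonds between the same elements. The class takes in which changing bonds share an atom and leaves out all else in a structure; in size the members go up to 9 non-hydrogen atoms.

What is the starting molecule? It is an amide with an imine carbon on its carbonyl carbon. C2, the carbonyl carbon, is double-bonded to O4 and bears the amino nitrogen N1 and the carbon C9. C9 carries one hydrogen and a double bond to N3, which carries one hydrogen of its own. N1 carries two hydrogens.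

Which group changes its partner? The amino group on C2 is the one: C2-N1 breaks, and N1 becomes attached to N3, the imine nitrogen, two bonds away from C2 through C9.

What do the reacting atoms make at the saddle point? N1, C2, C9 and N3 form a ring of four atoms there, and O4 lies outside it.

What is new in the product? The product is a ketene: C2-C9 rises to a double bond, C9-N3 drops to a single bond, and C2 bears two double bonds, one to C9 and one to O4. N3 now bears N1, C9 and its hydrogen, and the new N1-N3 bond makes a hydrazine unit of the two nitrogens.

Counted from the minimum at the reactant end of the path: electronic energies, gas phase, geometries from B3LYP-D3(BJ)/def2-SVP throughout.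

87.0 kcal/mol at B3LYP-D3(BJ)/def2-SVP, 89.2 kcal/mol at ωB97M-V/def2-TZVP: this step's barrier moves by +2.2 kcal/mol between the two. That move has a median of +2.0 kcal/mol in its class (67 steps computed alike) and runs from -0.9 kcal/mol to +4.8 kcal/mol in eight of ten: this step lies inside that span. The class's median move, +2.0 kcal/mol, is smaller than the allowance, so it is the allowance that counts; what carries over to a next step computed alike is the barrier at B3LYP-D3(BJ)/def2-SVP plus the class's median, with an allowance of 2.9 kcal/mol, as an estimate of the barrier at ωB97M-V/def2-TZVP: it held in eight of ten or more of these steps. If nothing is added, this step's barrier at B3LYP-D3(BJ)/def2-SVP is 2.2 kcal/mol off the one at ωB97M-V/def2-TZVP; with the median added the sum reads 89.0 kcal/mol and misses by 0.2 kcal/mol: within the allowance. This step is itself among the 67 steps counted.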